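Look at the groups around the reacting atoms in `Cl[B:8](Cl)[CH2:1]/[CH:2]=[CH:4]/c1ccccn1>>Cl[B:8](Cl)[C@@H:4](c1ccccn1)[CH:2]=[CH2:1]`.

As drawn, from left to right, this step is a 1,3-borotropic shift of an allylboron compound.

What sits at boron? B8 carries two chlorine atoms, and on the left its third bond runs to C1, a methylene carbon. C1 is joined to C2, and C2 is double-bonded to C4, with one hydrogen on each of these two alkene carbons. What does C4 bear? It bears a pyridine ring, attached through the ring carbon next to the ring nitrogen. The left side, `ClB(Cl)C/C=C/c1ccccn1`, is an allyl dichloroborane with the pyridine ring at the other end of the allyl chain from boron.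

And the right side, `[CH2:1]=[CH:2][C@@H:4]([B:8](Cl)Cl)c1ccccn1`? It is again an allyl dichloroborane, now with the pyridine ring on the carbon that holds boron. Which bonds differ? B8-C4 forms and B8-C1 breaks: boron passes from C1 to C4. C1-C2 rises to a double bond, and C2-C4 drops to a single bond. C1 is now the terminal methylene of a vinyl group on C4. What does C4 hold on the right? It holds boron, the pyridine ring, C2 and one hydrogen, and it is drawn as a stereocentre with one definite configuration.

Electronic energies in the gas phase are used throughout; both levels are run on one set of geometries, from B3LYP-D3(BJ)/def2-SVP; a reaction energy is the difference between the reactant and the product, each at its lowest located minimum.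

From B3LYP/def2-SVP to B3LYP-D3(BJ)/def2-SVP this step's reaction energy goes from 8.6 kcal/mol to 6.3 kcal/mol: a shift of -2.3 kcal/mol.

Among the 211 steps counted for this class, the median shift is -1.9 kcal/mol, with eight of ten between -2.9 kcal/mol and -0.8 kcal/mol; among those counted, this step lies inside that span.

Given a further step of the class, take 1.9 kcal/mol off its reaction energy at B3LYP/def2-SVP to estimate the one at B3LYP-D3(BJ)/def2-SVP, allowing 1.1 kcal/mol (how far the span above reaches from its median); it is the shift's spread that the margin measures: how near either level comes to the true value is another matter.

This step by the rule: 8.6 kcal/mol less 1.9 kcal/mol comes to 6.7 kcal/mol, against 6.3 kcal/mol at B3LYP-D3(BJ)/def2-SVP; the difference, 0.4 kcal/mol, is inside the margin.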